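Question: how does the formyl group of `[O:2]=[C:8]=[C:9](O)[C@@H:6](O)[CH:4]=O` travel from C6 to C8 to give `O=CC(=O)/C(O)=C/O`, and how high is the barrier?

Start with the drawing of the reactant. C6 is a tetrahedral carbon that carries a hydroxyl group, a hydrogen and the formyl carbon C4. Its neighbour C9 carries a second hydroxyl group and is doubly bonded to C8, which in turn is doubly bonded to O2. In the product C4 sits on C8, which is still doubly bonded to O2, and the carbon-carbon double bond lies between C9 and C6. So C4-C8 forms and C6-C4 breaks. C6-C9 rises to a double bond, and C9-C8 drops to a single bond. With labels the whole change is `O=[CH:4][C@H:6](O)[C:9](O)=[C:8]=[O:2]>>O=[CH:4][C:8](=[O:2])/[C:9](O)=[CH:6]/O`. In the transition state C4, C6, C9 and C8 make up a ring of four atoms, and O2 lies outside it.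

What would one expect from the structures alone? The forecaster pictured a bridged arrangement in which C4 would be partly bonded to both C6 and C8. It reasoned that a formyl group should migrate comparatively easily, since its own carbonyl group could support the bridging carbon. The forecaster thought that the two hydroxyl groups would help as well. Against this it argued that the linear unit around C8 would have to bend into a tight bridged geometry, so that the barrier should not be trivial. The forecaster judged the bridge to be symmetric in character, so the two bonds to C4 should change together, with no intermediate and no separate stages. It reasoned that the release of energy would push the transition state toward the reactant side, but that the reorganisation needed would keep it midway.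

Now the path itself, from the reactant end. For all that comes next, the level is B3LYP-D3(BJ)/def2-SVP in the gas phase and the energies are given in electronic energy, unless something else is named; a barrier is counted from the minimum at the reactant end of the path. For the bonds, the bond orders are of Wiberg's kind, in the IAO basis. The thing to look at near the start is how C4 stands between its old partner and its new one: at 4% of the stretch of the path in which the bonds change the electronic energy at B3LYP-D3(BJ)/def2-SVP in the gas phase is 17.7 kcal/mol above the minimum at the reactant end of the path, with C4-C8 at 2.40 Å (bond order 0.03), C6-C4 at 1.64 Å (0.87).

Where is the top of the path? The calculation finds that the transition state lies at 45% of the stretch of the path in which the bonds change. The height there comes out as a barrier of 45.9 kcal/mol in electronic energy above the minimum at the reactant end of the path at B3LYP-D3(BJ)/def2-SVP in the gas phase. A single-point energy on the same geometries yields a barrier of 51.4 kcal/mol in electronic energy above the minimum at the reactant end of the path at ωB97M-V/def2-TZVP//B3LYP-D3(BJ)/def2-SVP in the gas phase. On the height, the blind forecast of 28.0 kcal/mol for the barrier in electronic energy above the minimum at the reactant end of the path at B3LYP-D3(BJ)/def2-SVP in the gas phase lies 17.9 kcal/mol under the calculated value. As for the place of the saddle point, the blind forecast that the transition state would be central holds: judged by how far the bond changes have come, the transition state is central.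

Each of the two bonds to C4 has its own midpoint. In the computed path C6-C4 reaches half of its change at 41% of the stretch of the path in which the bonds change, and C4-C8 reaches half of its change at 49% of that stretch. The blind forecast that the two bonds would change together along the path has the numbers leaning against it: they put the breaking of C6-C4 ahead of the forming of C4-C8, though not by enough on every measure for a firm call.

Beyond the top, look again at C4 and its two partners, now near the product end: at 99% of the stretch of the path in which the bonds change the electronic energy at B3LYP-D3(BJ)/def2-SVP in the gas phase is 7.4 kcal/mol above the minimum at the reactant end of the path, with C4-C8 at 1.57 Å (bond order 0.88), C6-C4 at 2.45 Å (0.03).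

Is there a resting place anywhere between the two ends? Regarding the profile as a whole, the blind forecast that the path would run in one stage holds: the path has a single stage.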